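`N[C:7](N(O)O[CH2:9][OH:4])=[O:5]`

The forecaster thought at once of two hydrogens changing hands around a ring of six atoms. The forecaster pictured H9 going over as a hydride and pictured H4 going over as a proton between the two oxygens.

The drawn structures show the bookkeeping. The reactant is `N[C:7](N(O)O[CH2:9][OH:4])=[O:5]` and the product is `N[CH:7](N(O)O[CH:9]=[O:4])[OH:5]`. C9-H9 breaks and C7-H9 forms. O4-H4 breaks and O5-H4 forms. C9-O4 rises to a double bond, and C7-O5 drops to a single bond. H9, C9, O4, H4, O5 and C7 make up the ring of six atoms at the saddle point.

The forecaster reasoned that C9 should give up its hydrogen readily, since it thought the carbon that is left would be well stabilised. The forecaster judged C7 to be a reluctant receiver, because it thought the two nitrogens beside C7 would feed electron density into it. It reasoned that the product would give up that stabilisation at C7. On those grounds the forecaster expected a costly step with a high barrier. The forecaster argued that such a step should have a transition state looking like the product, and it guessed a late one. The forecaster expected C7-H9 to be already short at the saddle point. The forecaster held that the O4 hydroxyl group would turn more acidic as C9 takes on carbonyl character, yet it expected O4-H4 to be stretched only moderately.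

Now the geometry. The saddle point of the calculation shows 1.40 Å for C7-H9 and 1.11 Å for O5-H4 and 1.34 Å for C9-H9 and 1.35 Å for O4-H4 at the transition state.

How far has each bond come? A word on the measures: the bond orders are of Wiberg's kind, in the IAO basis and the charges are IAO charges, at B3LYP-D3(BJ)/def2-SVP on the data set's geometries. For the hydrogen on carbon, the calculation gives C9-H9 with a bond order of 0.48 at the transition state and C7-H9 with a bond order of 0.41. For the hydrogen on oxygen, it gives O4-H4 with a bond order of 0.32 and O5-H4 with a bond order of 0.54. Put as shares of the change: C7-H9 has made 44% of its change in bond order, and C9-H9 has made 48% of its change in bond order. For the other pair: O5-H4 has made 67% of its change in bond order, and O4-H4 has made 67% of its change in bond order. Comparing the two transfers: at the transition state, O4-H4 is further along than C7-H9. Over the whole ring, on average the four forming and breaking bonds stand at 57% of their change in bond order at the transition state, and the calculation gives a synchronicity of 0.88 at the transition state. The two carbon-oxygen bonds appear as C9-O4 with a bond order of 1.39 at the transition state and C7-O5 with a bond order of 1.22. The hydrogen between the carbons carries a charge of 0.06 e on H9, and the one between the oxygens carries a charge of 0.33 e on H4.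

Next the energies, and a word on how they are counted: what follows is electronic energy at B3LYP-D3/TZVP in the gas phase wherever nothing else is named, with each barrier counted from the reactant as the data set optimised it on its own. The energies are the RGD1 data set's own, at B3LYP-D3/TZVP; the set assigned the saddle point to this reaction with a trained classifier and reports no path followed from it at a DFT level; bond orders and charges are ours, at B3LYP-D3(BJ)/def2-SVP on the data set's geometries. For the forward step the calculation gives a barrier of 57.9 kcal/mol in electronic energy at B3LYP-D3/TZVP in the gas phase (above the reactant as the data set optimised it on its own). Between the two sides it gives a reaction energy of 8.0 kcal/mol in electronic energy at B3LYP-D3/TZVP in the gas phase (between the molecules of the two sides, each as the data set optimised it on its own). For the way back it gives a reverse barrier of 49.9 kcal/mol in electronic energy at B3LYP-D3/TZVP in the gas phase (above the product as the data set optimised it on its own).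

That leaves the verdicts, item by item. On the height of the barrier: the blind forecast of 40.0 kcal/mol for the barrier in electronic energy at B3LYP-D3/TZVP in the gas phase (above the reactant as the data set optimised it on its own) came out 17.9 kcal/mol too low. On where the saddle point stands between the two sides: the blind forecast that the transition state would be late does not hold: the transition state is central. On the new bond from carbon to hydrogen: the blind forecast of 1.35 Å for C7-H9 at the transition state came out 0.05 Å too short, which counts as a hit. On the old bond from oxygen to hydrogen: the forecast of 1.15 Å for O4-H4 came out 0.20 Å too short.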